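The oxazol-2-yl member: `FC(F)(F)[C:6]#[N+:7][S-:9].c1coc([C:5]#[N:3])n1>>FC(F)(F)[c:6]1[n:7][s:9][c:5](-c2ncco2)[n:3]1`. The methoxymethyl member: `FC(F)(F)[C:6]#[N+:7][S-:9].COC[C:5]#[N:3]>>COC[c:5]1[s:9][n:7][c:6](C(F)(F)F)[n:3]1`.

The two reactions shown share their class: either one, taken from left to right as drawn, is a 1,3-dipolar cycloaddition of a nitrile sulfide to a cyano group.

One thing separates the two drawings: the group on C5, an oxazol-2-yl ring in the oxazol-2-yl member and a methoxymethyl chain in the methoxymethyl member. On the left-hand side of each reaction stand two separate molecules. One is the nitrile sulfide, a chain of C6, N7 and S9 with a trifluoromethyl group on C6, a formal plus charge on N7 and a formal minus charge on S9. The other carries the cyano group, C5 triple-bonded to N3, with the varied group on C5. On the right-hand side stands one molecule with a five-membered ring of C6, N7, S9, C5 and N3, and the formal charges are gone. The right-hand side has two bonds that the left-hand side lacks: C6-N3 and S9-C5. The triple bonds C6-N7 and N3-C5 are gone, and each of those atom pairs stands bonded in the ring. The varied group sits directly on C5, an atom whose bonds change, on both sides of both reactions. In the oxazol-2-yl member the ring carbon between the ring oxygen and the ring nitrogen is bonded to C5. In the methoxymethyl member a methylene carbon is bonded to C5, and the group's oxygen stands one atom further off.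

A reaction energy is, for both members, the difference between the separate, relaxed molecules of the two sides, left-hand side subtracted from right-hand side; the structures of reactants and products were optimised once, at B3LYP-D3(BJ)/def2-SVP, and their harmonic frequencies come from that level too; the four reaction energies are computed at B3LYP-D3(BJ)/def2-SVP for the gas phase; lower means more negative or less positive, and a lower member is named only where the two differ by more than 1.0 kcal/mol; free energy is meant at 298.15 K, with each molecule as an ideal gas at 1 atm; a product that is one molecule has less free motion than the two reactants had, and only the free energy counts that loss of entropy.

In electronic energy, -64.7 kcal/mol is computed as the reaction energy of the oxazol-2-yl member, -61.5 kcal/mol as that of the methoxymethyl member; the two differ by 3.2 kcal/mol, with the oxazol-2-yl member the lower.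

The oxazol-2-yl member has a reaction energy of -47.4 kcal/mol in free energy, the methoxymethyl member one of -44.7 kcal/mol; the difference comes to 2.7 kcal/mol, and the lower value belongs to the oxazol-2-yl member.

The difference, the methoxymethyl member's reaction energy less the oxazol-2-yl member's, is itself a reaction energy: that of a formal exchange, the methoxymethyl member's reaction run forwards and the oxazol-2-yl member's run backwards.

The shifts from electronic energy to free energy are +17.3 kcal/mol (the oxazol-2-yl member) and +16.8 kcal/mol (the methoxymethyl member): the difference goes from +3.2 kcal/mol to +2.7 kcal/mol, a change of 0.5 kcal/mol.

The count for this class covers 40 pairs built from 30 reactions: the median shift of a reaction energy is 16.8 kcal/mol in size, the median change of a difference 0.5 kcal/mol; eight in ten differences change by 0.7 kcal/mol or less; 32 pairs can be ranked in electronic energy, and in free energy the ranking is unchanged in 29, reversed in none and lost, as too close, in 3; this pair is part of that count.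

If a further pair from the class is to be judged, no correction is applied: the difference in electronic energy is taken over in free energy, and eight times out of ten that misses by 0.7 kcal/mol or less; the ranking is kept in 29 of 32 ranked pairs; one reaction energy alone shifts by 16.8 kcal/mol in the median, at least double the 0.5 kcal/mol of a difference; the accuracy of the harmonic treatment is not what these counts test.

For this pair the rule is off by 0.5 kcal/mol, a miss within the 0.7 kcal/mol that covers eight pairs in ten; the oxazol-2-yl member stays the lower member, in electronic energy and in free energy.

How often such an estimate holds was counted on some computed cases of the class; for further cases it may hold less often.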